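Let us take this one straight from the drawing, and you start with the groups on the atoms that react. The first partner is `COC(=O)[C:1]#[N+:5][S-:2]`. Its carbon C1 carries the methyl ester group and is triply bonded to N5, and N5 is bonded to the end sulfur S2; as drawn, N5 has a formal plus charge and S2 a formal minus charge. The second partner is `[CH:9]1=[C:4](c2ccco2)CCC1`, a five-membered carbon ring with a furan ring attached. The furan ring sits on C4. C4 is double-bonded to C9, and C9 carries one hydrogen and a ring methylene group. C4 has a methylene neighbour in the ring as well.

With the labels in place, the step is `COC(=O)[C:1]#[N+:5][S-:2].c1coc([C:4]2=[CH:9]CCC2)c1>>COC(=O)[C:1]1=[N:5][S:2][C@:4]2(c3ccco3)CCC[C@H:9]12`.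

The step drawn here, read from left to right, is a 1,3-dipolar cycloaddition of a nitrile sulfide to an alkene.

What must change? You can read it off the drawing: C1-C9 forms and S2-C4 forms, two new bonds. C9-C4 drops to a single bond, and C1-N5 goes from a triple to a double bond. The product has a new five-membered ring holding one sulfur and one nitrogen, and that ring shares an edge with the old carbon ring. Go round the new ring and you meet C1, N5, S2, C4 and C9 in turn. The ester group and the furan ring stay where they were, on C1 and C4.

Now you need two conventions. Energies are given in electronic energy at B3LYP-D3(BJ)/def2-SVP in the gas phase, unless something else is named, and a barrier is counted from the complex of the two partners. Charges are IAO charges and bond orders are Wiberg bond orders in the IAO basis.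

Watch the pairs C1 and C9, S2 and C4. 2% into the stretch of the path in which the bonds change, the electronic energy at B3LYP-D3(BJ)/def2-SVP in the gas phase stands at 8.0 kcal/mol above the complex of the two partners; C1-C9 is 2.54 Å long (bond order 0.07), S2-C4 is 3.29 Å long (0.04).

How high does the path climb on the way to C1-C9 and S2-C4? The calculation gives a barrier in electronic energy above the complex of the two partners at B3LYP-D3(BJ)/def2-SVP in the gas phase that comes to 10.7 kcal/mol. Beside it stands a barrier in electronic energy above the complex of the two partners at ωB97M-V/def2-TZVP//B3LYP-D3(BJ)/def2-SVP in the gas phase that comes to 14.8 kcal/mol.

Where does the transition state lie in the changes of C1-C9 and S2-C4? The transition state lies at 21% of the stretch of the path in which the bonds change. Judged by how far the bond changes have come, the transition state is early.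

Do C1-C9 and S2-C4 change together or one after the other? Along the path S2-C4 lags behind C1-C9.

At what point does each of C1-C9 and S2-C4 reach the middle of its change? C1-C9 reaches half of its change at 30% of the stretch of the path in which the bonds change, and S2-C4 reaches half of its change at 59% of that stretch.

Look again at C1-C9 and S2-C4. 25% into the stretch of the path in which the bonds change, the electronic energy at B3LYP-D3(BJ)/def2-SVP in the gas phase stands at 10.5 kcal/mol above the complex of the two partners; C1-C9 is 2.12 Å long (bond order 0.37), S2-C4 is 3.11 Å long (0.16). At 25% of that stretch the path is not yet at its end: the energy there lies 44.6 kcal/mol above the minimum at the product end of the path. The step comes with a -34.1 kcal/mol reaction energy in electronic energy between the minima at the two ends of the path at B3LYP-D3(BJ)/def2-SVP in the gas phase. For steps of this kind the more reliable ωB97M-V/def2-TZVP puts the reaction energy about 10 kcal/mol lower than B3LYP-D3(BJ)/def2-SVP does, which would make it about -44 kcal/mol for this step.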